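Notes to self on the ring closure of the enamide `C=CNC(C)=O`. Reading the drawing with labels, `CC(=O)[NH:2][CH:7]=[CH2:5]`: N2 carries one hydrogen, an acetyl group and the vinyl group. C7 is the vinyl carbon attached to N2, and C5 is the terminal methylene end. In `CC(=O)[N@@H+:2]1[CH2:5][CH-:7]1` these three atoms make a ring of three atoms as drawn. N2 now has four substituents and a formal positive charge, and C7 has a formal negative charge. The acetyl group stays on N2 and its methyl group takes no part.

Bond bookkeeping from the drawings. N2-C5 forms. C7-C5 drops to a single bond. Nothing breaks as drawn.

What one would expect from the structures alone, retelling a blind forecast. The forecaster reasoned that the nitrogen lone pair is shared with the carbonyl group and the vinyl group, and that closing the ring would force it into a new sigma bond. It reasoned that the pi electrons would be pushed onto the ring carbon next to nitrogen, where nothing would hold the negative charge. The forecaster argued that the acetyl group should make the nitrogen a poor nucleophile, and that the positive nitrogen of the product could no longer donate into the carbonyl. With no surroundings to support separated charges, the product was expected to lie very high above the reactant. From that the forecaster inferred that the barrier would be very large. It reasoned that the new bond would pay back nothing until the ring is almost shut, so the saddle point should look like the product. The forecaster thought that nothing on the way would offer a resting point, so all changes should happen in one continuous sweep.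

Now the calculation. Conventions for everything below: the level is B3LYP-D3(BJ)/def2-SVP in the gas phase and the energies are given in electronic energy, unless something else is named; a barrier is counted from the minimum at the reactant end of the path. Also, bond orders are Wiberg bond orders in the IAO basis and charges are IAO charges.

Walking the path from the reactant end, the thing to watch is the distance from nitrogen to the methylene carbon. Near the start of the stretch, 9% into the stretch of the path in which the bonds change, the electronic energy at B3LYP-D3(BJ)/def2-SVP in the gas phase stands at 66.0 kcal/mol above the minimum at the reactant end of the path; N2-C5 is 1.99 Å long (bond order 0.17).

Where is the top? In the calculation the transition state lies at 59% of the stretch of the path in which the bonds change. The climb comes out as an 87.2 kcal/mol barrier in electronic energy above the minimum at the reactant end of the path at B3LYP-D3(BJ)/def2-SVP in the gas phase. Single points on the same geometries give an 85.1 kcal/mol barrier in electronic energy above the minimum at the reactant end of the path at ωB97M-V/def2-TZVP//B3LYP-D3(BJ)/def2-SVP in the gas phase.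

Next, look at the same contact on the product side of the top: 73% into the stretch of the path in which the bonds change, the electronic energy at B3LYP-D3(BJ)/def2-SVP in the gas phase stands at 85.8 kcal/mol above the minimum at the reactant end of the path; N2-C5 is 1.68 Å long (bond order 0.73).

Verdicts. On the height of the barrier, the blind forecast of 70.0 kcal/mol for the barrier in electronic energy above the minimum at the reactant end of the path at B3LYP-D3(BJ)/def2-SVP in the gas phase was 17.2 kcal/mol too low. Regarding the position of the saddle point: the blind forecast that the transition state would be late holds: judged by how far the bond changes have come, the transition state is late. The forecast that the path would run in one stage holds: along the path the bonds change in one stage.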